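`c1cc([C@@H:8]2[CH:1]=[CH:6][CH2:5][N:9]=[N:3]2)co1>>c1cc(/[CH:8]=[CH:1]\[CH:6]=[CH2:5])co1.[N:3]#[N:9]`

`COC[C@H:8]1[CH:1]=[CH:6][CH2:5][N:9]=[N:3]1>>COC/[CH:8]=[CH:1]\[CH:6]=[CH2:5].[N:9]#[N:3]`

Each of the two reactions drawn here, read from left to right, is a retro-Diels-Alder loss of dinitrogen from a 3,6-dihydropyridazine to a diene.

The 3-furyl member and the methoxymethyl member differ in one group, the one on C8: a five-membered oxygen ring joined through one of its carbon atoms in the 3-furyl member, a methylene carbon that bears a methoxy group in the methoxymethyl member. Each reactant is a six-membered ring of four carbon atoms and two adjacent nitrogen atoms, with one carbon-carbon double bond and one nitrogen-nitrogen double bond. Going round the ring, C8 is joined to C1, C1 to C6 by the double bond, C6 to the methylene carbon C5, C5 to N9, N9 to N3 by the double bond, and N3 back to C8. In both reactions C8-N3 and C5-N9 break. C8-C1 and C6-C5 each rise to a double bond, C1-C6 drops to a single bond, and N9-N3 rises to a triple bond. The varied group sits directly on an atom that loses a bond, C8, which also carries one hydrogen; C5, the other carbon that loses a bond to nitrogen, carries two hydrogens and no group. The products are dinitrogen, from N9 and N3, and an open four-carbon diene running C8, C1, C6, C5, with the varied group at C8 and a terminal methylene at C5.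

One set of geometries, from the gas phase, serves both media; gaps of 1.0 kcal/mol or less are left uncalled; a barrier means, for both members, the height above the reactant at its lowest located minimum; electronic energy and the level B3LYP-D3(BJ)/def2-SVP apply to every barrier here.

In the gas phase the calculation gives 8.5 kcal/mol for the 3-furyl member and 15.6 kcal/mol for the methoxymethyl member: the 3-furyl member has the lower barrier, by 7.1 kcal/mol.

The 3-furyl member comes to a barrier of 10.8 kcal/mol in a conductor-like polarizable continuum model of acetonitrile, the methoxymethyl member to one of 17.5 kcal/mol, a gap of 6.7 kcal/mol with the 3-furyl member as the lower.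

With the change of medium the 3-furyl member's barrier moves by +2.3 kcal/mol and the methoxymethyl member's by +1.9 kcal/mol; taken as the methoxymethyl member's barrier less the 3-furyl member's, the gap is +7.1 kcal/mol in the gas phase and +6.7 kcal/mol in the conductor-like model of acetonitrile, a move of 0.4 kcal/mol.

Over 315 counted pairs, made of 253 reactions of this class, a single barrier moves by a median of 1.9 kcal/mol, the gap of a pair by a median of 0.4 kcal/mol, signs left aside; eight of ten gaps stay within 0.8 kcal/mol; counted over the 144 pairs whose gap is called in the gas phase: the same order in the conductor-like model of acetonitrile in 124, the other order in 1, too close to call in 19; this pair is among those counted.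

As for a further pair of this class, the estimate of the gap in the conductor-like model of acetonitrile is the gap in the gas phase, to within 0.8 kcal/mol in eight cases of ten; a barrier by itself moves by 1.9 kcal/mol in the median, at least twice as far as a gap (0.4 kcal/mol); these numbers are on the change of medium alone, not on how true the continuum model is.

Here the gap moves by 0.4 kcal/mol, which is within the allowance of 0.8 kcal/mol; the 3-furyl member has the lower barrier in the gas phase and in the conductor-like model of acetonitrile alike: the order holds.

How often such an estimate holds was counted on some computed cases of the class; for further cases it may hold less often.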